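Student: How do I work through this reaction from the structures, one bond at a time?

Tutor: Start with the groups around the reacting atoms, as the drawing shows them: `O=[N+]([O-])c1ccc([C:5]#[N+:6][N-:9][CH:4]=[CH2:8])cc1>>O=[N+]([O-])c1ccc([C:5]2=[N:6][N:9]=[CH:4][CH2:8]2)cc1`. C5 carries a benzene ring, and that ring has a nitro group at the position opposite C5. C5 is triply bonded to N6, which bears a formal plus charge. N6 is joined to N9, which bears a formal minus charge. N9 carries a vinyl group: C4 is the inner carbon of that group, with one hydrogen on it, and C8 is its methylene end. So the reacting atoms make an open chain, running C5, N6, N9, C4, C8, and the two ends of that chain are C5 and C8.

The step drawn here, read from left to right, is a 1,5-electrocyclisation of an N-vinyl nitrile imine.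

The right-hand side of the drawing holds a five-membered ring attached to the benzene ring. Its members are C5, N6, N9, C4 and C8. C5-C8 is the new bond that closes it. C4-C8 drops to a single bond, and N9-C4 rises to a double bond. C5-N6 is drawn triple on the left and double on the right. The benzene ring and the nitro group are drawn alike on both sides.

Now we can walk along the path, and two conventions come with the numbers. The charges are IAO charges and the bond orders are of Wiberg's kind, in the IAO basis. Energies are given in electronic energy at B3LYP-D3(BJ)/def2-SVP in the gas phase, unless something else is named, and a barrier is counted from the minimum at the reactant end of the path.

Look at C5 and C8, the pair that the new bond joins. 2% into the stretch of the path in which the bonds change, the electronic energy at B3LYP-D3(BJ)/def2-SVP in the gas phase stands at 13.7 kcal/mol above the minimum at the reactant end of the path; C5-C8 is 2.71 Å long (bond order 0.12).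

How high is the barrier? The calculation finds a barrier in electronic energy above the minimum at the reactant end of the path at B3LYP-D3(BJ)/def2-SVP in the gas phase that comes to 18.7 kcal/mol. Beside it stands a barrier in electronic energy above the minimum at the reactant end of the path at ωB97M-V/def2-TZVP//B3LYP-D3(BJ)/def2-SVP in the gas phase that comes to 13.8 kcal/mol.

Where does the transition state lie? The transition state comes at 32% of the stretch of the path in which the bonds change. Judged by how far the bond change has come at the transition state, 28% (under 40% early, over 60% late), the transition state is early; the per cent of the stretch says where it lies on the way, which is another measure. Along the path the bonds change in one stage.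

At which point of the stretch does C5-C8 pass the middle of its change? C5-C8 is half changed at 48% of the stretch of the path in which the bonds change.

Now return to the pair C5 and C8. 98% into the stretch of the path in which the bonds change, the electronic energy at B3LYP-D3(BJ)/def2-SVP in the gas phase stands at 22.8 kcal/mol below the minimum at the reactant end of the path; C5-C8 is 1.67 Å long (bond order 0.96).

At 98% of that stretch the path is not yet at its end: the energy there lies 14.7 kcal/mol above the minimum at the product end of the path. For the step as a whole, the calculation arrives at a -37.5 kcal/mol reaction energy in electronic energy between the minima at the two ends of the path at B3LYP-D3(BJ)/def2-SVP in the gas phase. On the same geometries the more reliable ωB97M-V/def2-TZVP gives this step a reaction energy of -50.7 kcal/mol.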